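`O=[N+]([O-])c1cccc([N+:5](=[CH2:6])[CH-:10]/[CH:3]=[CH:2]\[CH3:7])c1`

H7-C6 has to be made and H7-C7 has to be broken in the reaction as drawn: `O=[N+]([O-])c1cccc([N+:5](=[CH2:6])[CH-:10]/[CH:3]=[CH:2]\[CH3:7])c1>>O=[N+]([O-])c1cccc([N:5]([CH3:6])/[CH:10]=[CH:3]\[CH:2]=[CH2:7])c1`. As drawn, from left to right, this step is a [1,6] shift of hydrogen from a methyl group, cis to the dipole on the far carbon of the vinyl group, to the methylene end of a vinyl azomethine ylide, giving an N-methyl-1-aminodiene. On the left stands the ylide. N5 carries a formal plus charge and a double bond to the methylene carbon C6, and C10 carries a formal minus charge. From C10 the chain runs on through C3 and C2, which share a double bond, to the methyl carbon C7, and H7 is one of the three hydrogens on C7. Counting from C7 through C2, C3, C10 and N5 to C6 gives six atoms, the span of the shift. The substituent on N5 is a phenyl ring with a nitro group in the meta position. On the right stands the aminodiene, with no formal charge on N5 or C10. The former H7 now sits on C6, which is a methyl carbon in the product, and C7 is a terminal methylene carbon. C7-C2 rises to a double bond, and C3-C10 rises to a double bond. C2-C3 drops to a single bond, and N5-C6 drops to a single bond. Across C3-C10 of the product, N5 and C2 are drawn cis, and across C2-C3 of the reactant, C10 and C7 are drawn cis. Geometries, harmonic frequencies and energies are all computed at B3LYP-D3(BJ)/def2-SVP in the gas phase; both reaction energies are differences between the reactant and the product, each at its lowest located minimum, product side less reactant side; the class is one in which one molecule becomes another. A correction of +1.6 kcal/mol leads from this step's reaction energy of -28.7 kcal/mol in electronic energy to -27.1 kcal/mol with zero-point energy. Every vibration keeps some energy even at absolute zero, its zero-point energy, and the correction is the change of that energy; no molecule is gained or lost here, so the correction reflects stiffer or softer vibrations, not more or fewer of them. Over 17,607 computed steps of every class in which one molecule becomes another (up to 26 non-hydrogen atoms), the correction has a median of 0.0 kcal/mol, and four in five lie between -0.9 kcal/mol and +1.9 kcal/mol; without a class to go by, the rule by the count of molecules gives the estimate: the electronic reaction energy itself, with a margin of 1.9 kcal/mol. Among 127 counted steps of this class the median correction is +1.0 kcal/mol; +0.6 kcal/mol to +1.6 kcal/mol holds four in five; this step's own correction lies at the upper end of that range. The class's own rule puts the reaction energy with zero-point energy of a further step of the class at its electronic reaction energy plus 1.0 kcal/mol, margin 0.6 kcal/mol, that range's farthest reach from its median, which covers at least four in five of the counted steps; it is the correction's spread that the margin measures: how accurate the reaction energy is at this level is another matter; this class's margin exceeds half of its median correction (0.6 kcal/mol against 1.0 kcal/mol): four in five counted steps are corrected the same way, by anything from +0.6 kcal/mol to +1.6 kcal/mol, so the class's rule gives the sign rather than the amount. Here the rule by the count of molecules leaves -28.7 kcal/mol as it stands, and the calculation gives -27.1 kcal/mol: a gap of 1.6 kcal/mol, inside that rule's margin of 1.9 kcal/mol. By the class's median, -28.7 kcal/mol plus 1.0 kcal/mol, the estimate for this step is -27.7 kcal/mol: a gap of 0.6 kcal/mol to the computed -27.1 kcal/mol, inside the class's margin of 0.6 kcal/mol; on this step the class's rule is the closer of the two.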